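What the forecaster had: the structures, the bonds that change, the level, the medium and the question. It had no number from the calculation. My notes start where it started, with the drawing.

`CS[C:3]([O:8][C@@H:2](CC(F)(F)F)[CH2:7]C)=[S:1]>>C/[CH:7]=[CH:2]/CC(F)(F)F.CS[C:3](=[O:8])[SH:1]`

The step drawn here, read from left to right, is a Chugaev elimination.

Reading the left side: C2 holds O8, and O8 is joined to C3. C3 carries the thiocarbonyl sulfur S1 and a methylthio group. C7 sits next to C2 and holds H7 and a methyl group. The other substituent on C2 is a chain that ends in the trifluoromethyl group. H7-S1 forms, H7-C7 breaks and C2-O8 breaks. On the drawn right side, C7-C2 rises to a double bond, O8-C3 rises to a double bond and C3-S1 drops to a single bond. S1, H7, C7, C2, O8 and C3 are the reacting atoms, and they make a ring of six atoms at the transition state.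

The forecaster reasoned that S1 would reach back to pull H7 off C7 while C2-O8 would stretch and break. The forecaster expected the trifluoromethyl-bearing chain to disfavour positive character at C2 as C2-O8 loosened. It reasoned that this inductive pull should push the barrier upward, but that the distance of the group from C2 would keep the effect small. The forecaster thought the soft, large sulfur would need the hydrogen transfer to progress fairly far before H7-S1 gained real strength. It expected H7 to sit between C7 and S1 at the transition state, with H7-C7 stretched and H7-S1 still long. The forecaster concluded that the transition state would be central between reactant and product.

Now the calculation, starting with the climb. For the energies, here the level is ωB97X-D/def2-TZVP//B3LYP-D3(BJ)/def2-SVP in the gas phase, energies are told in electronic energy and a barrier is measured from the reactant at its lowest located minimum, save where something else is named. The calculation gives a 41.2 kcal/mol barrier in electronic energy above the reactant at its lowest located minimum at ωB97X-D/def2-TZVP//B3LYP-D3(BJ)/def2-SVP in the gas phase. The blind forecast of 37.0 kcal/mol for the barrier in electronic energy above the reactant at its lowest located minimum at ωB97X-D/def2-TZVP//B3LYP-D3(BJ)/def2-SVP in the gas phase lies 4.2 kcal/mol under the calculated value.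

For the step as a whole, the two sides differ by a reaction energy of 9.3 kcal/mol in electronic energy between the separate, relaxed molecules of the two sides at ωB97X-D/def2-TZVP//B3LYP-D3(BJ)/def2-SVP in the gas phase.

Next, the geometry around H7. The reactant has H7-C7 measuring 1.10 Å at the reactant end of the path, and the optimised saddle point has H7-C7 measuring 1.23 Å at the transition state. The forecast of 1.38 Å for H7-C7 is 0.15 Å longer than the calculated value.

On the sulfur side, the saddle point shows H7-S1 measuring 1.81 Å, and the path ends with H7-S1 measuring 1.35 Å at the product end of the path. The blind forecast of 1.65 Å for H7-S1 at the transition state is 0.16 Å shorter than the calculated value.

The carbon-oxygen bond comes next: the path opens with C2-O8 measuring 1.45 Å at the reactant end of the path and arrives at C2-O8 measuring 2.12 Å at the transition state.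

The motion across the saddle point belongs here too. The structure has a single imaginary frequency of 433i cm-1. H7-S1 makes up 48% of the stretching of the three forming and breaking bonds in the imaginary mode, and H7-C7 makes up 31% of the stretching of the three forming and breaking bonds in the imaginary mode. C2-O8 makes up 22% of the stretching of the three forming and breaking bonds in the imaginary mode.

Now the electronic side of the ring, where bond orders are Wiberg bond orders in the IAO basis and charges are IAO charges, at B3LYP-D3(BJ)/def2-SVP. The computed structure has a bond order of 0.31 for H7-S1 at the transition state, a bond order of 0.58 for H7-C7 and a bond order of 0.28 for C2-O8. The bond order of H7-C7 at the transition state, 0.58, is larger than that of C2-O8, 0.28. Around the ring, the same structure has a bond order of 1.32 for C7-C2 at the transition state, a bond order of 1.52 for O8-C3 and a bond order of 1.29 for C3-S1.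

On O8, the charge goes from -0.30 e on O8 at the reactant end of the path to -0.43 e on O8 at the transition state.

As for the course of the step, along the path the bonds change in one stage. In sequence, along the path C2-O8 changes before H7-S1, and along the path H7-C7 lags behind C2-O8. The step has a synchronicity of 0.75 at the transition state.

Last question: how far along is each bond at the saddle point? H7-S1 stands at 31% of its change in bond order at the transition state, and H7-C7 stands at 38% of its change in bond order. C2-O8 stands at 69% of its change in bond order. The three forming and breaking bonds have made 46% of their change in bond order on average. The blind forecast that the transition state would be central holds: the saddle point is central.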